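`CCO[C:5]1=[CH:1][CH:6]=[CH:2][C:3](C)(C)[S:4]1>>CCO[C:5](/[CH:1]=[CH:6]\[CH:2]=[C:3](C)C)=[S:4]`

`C[C:3]1(C)[CH:2]=[CH:6][CH:1]=[C:5](c2ccccc2F)[S:4]1>>C[C:3](C)=[CH:2]/[CH:6]=[CH:1]\[C:5](c1ccccc1F)=[S:4]`

The two reactions drawn here belong to one class: read from left to right, each is a six-electron ring opening of a 2H-thiopyran, in which the bond from sulfur to the saturated ring carbon breaks, to an open-chain thiocarbonyl compound with a cis middle double bond.

The single change between the two structures is the group on C5: the ethoxy member has an ethoxy group there, joined through its oxygen, and the 2-fluorophenyl member has a benzene ring joined through a ring carbon, with fluorine in the ortho position. Everything else in the drawings is shared. Each reactant is a six-membered ring of five carbons and one sulfur. S4 links C5 to C3, and C3 is the saturated ring carbon, carrying two methyl groups. The ring continues from C5 through C1, C6 and C2 back to C3, with ring double bonds drawn between C5 and C1 and between C6 and C2. In both reactions S4-C3 breaks and no new bond forms between atoms that were apart, which opens the ring. Along the chain the drawn bonds change: S4-C5 rises to a double bond, C1-C5 drops to a single bond, C6-C1 rises to a double bond, C2-C6 drops to a single bond, and C3-C2 rises to a double bond. The varied group sits on C5, next to S4, one end of the breaking bond; C5 is no end of that bond, though two of its own bonds change order. The products are open chains with sulfur double-bonded to C5 at one end and C3 with its two methyl groups at the other. The product of the 2-fluorophenyl member is a thioketone; in that of the ethoxy member, C5 keeps the oxygen of the ethoxy group.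

The zero of both barriers is the reactant at its lowest located minimum; the level B3LYP-D3(BJ)/def2-SVP and the gas phase hold for every barrier here; both kinds of energy are asked on one set of geometries, optimised at B3LYP-D3(BJ)/def2-SVP, with the harmonic frequencies from there; which barrier is the lower is said only for gaps over 1.0 kcal/mol; a free energy here means 298.15 K and an ideal gas at 1 atm for every molecule.

For the ethoxy member the barrier in electronic energy is 16.4 kcal/mol, for the 2-fluorophenyl member it is 24.8 kcal/mol; the ethoxy member's is the lower by 8.4 kcal/mol.

In free energy one finds a barrier of 15.3 kcal/mol for the ethoxy member and of 23.1 kcal/mol for the 2-fluorophenyl member; between the two lies a gap of 7.8 kcal/mol, the ethoxy member being the lower.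

Going from electronic energy to free energy, the barrier of the ethoxy member moves by -1.1 kcal/mol, that of the 2-fluorophenyl member by -1.7 kcal/mol: the gap (the 2-fluorophenyl member's barrier less the ethoxy member's) goes from +8.4 kcal/mol to +7.8 kcal/mol and so moves by 0.6 kcal/mol.

With 263 pairs of 242 reactions of this class counted, barriers move by 1.6 kcal/mol in the median, gaps by 0.2 kcal/mol, each taken without its sign; in eight of ten pairs the gap moves by 0.7 kcal/mol at most; 160 of the pairs have a gap that is called in electronic energy: in free energy the order is kept in 150 of these, turned round in none and too close to call in 10; this pair is one of those counted.

If a further pair of this class is in question, the estimate of the gap in free energy is the gap in electronic energy, to within 0.7 kcal/mol in eight cases of ten; against a gap's 0.2 kcal/mol, a barrier's own median move is 1.6 kcal/mol: twice as much or more; none of these numbers says how accurate the harmonic treatment is.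

The gap of this pair moves by 0.6 kcal/mol, which lies within the 0.7 kcal/mol of eight in ten; the ethoxy member has the lower barrier in electronic energy and in free energy alike: the order holds.

How often such an estimate holds was counted on some computed cases of the class; for further cases it may hold less often.

With the geometries unchanged, a better level, ωB97M-V/def2-TZVP, gives electronic barriers of 25.4 kcal/mol for the ethoxy member and 32.3 kcal/mol for the 2-fluorophenyl member.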